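Start at the reactant end of the path, with the whole step as drawn: `C=C[C:1]#[N+:2][O-:8].C/[N:4]=[CH:3]/CC(F)F>>C=C[C:1]1=[N:2][O:8][C@H:3](CC(F)F)[N:4]1C`. As drawn, from left to right, this step is a 1,3-dipolar cycloaddition of a nitrile oxide to an imine. On the left stand two separate molecules. In the first, C1 carries the vinyl group and is triply bonded to N2; N2 carries a formal plus charge and is bonded to O8, which carries a formal minus charge. In the second, N4 carries a methyl group and is double-bonded to C3, and C3 carries one hydrogen and the difluoroethyl group. At this end C1 and N4 share no bond, and O8 and C3 share none.

On the right the two are one molecule with a ring of five atoms: C1, N2, O8, C3, N4, and back to C1. Two bonds form, C1-N4 and O8-C3. N4-C3 drops to a single bond. C1-N2 is drawn double there, and N2-O8 is drawn single on both sides. The vinyl group stays on C1, the methyl group stays on N4, and the difluoroethyl group stays on C3, which is now a stereocentre. Both formal charges are gone.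

Conventions for these notes: the level is B3LYP-D3(BJ)/def2-SVP in the gas phase and the energies are given in electronic energy, unless something else is named; a barrier is counted from the complex of the two partners. By bond order is meant the Wiberg bond order in the IAO basis.

The atoms to watch are C1 and N4 on one side, O8 and C3 on the other. In the calculation, at 2% of the stretch of the path in which the bonds change the electronic energy at B3LYP-D3(BJ)/def2-SVP in the gas phase is 7.8 kcal/mol above the complex of the two partners, with C1-N4 at 2.39 Å (bond order 0.08), O8-C3 at 2.69 Å (0.05).

Where does the transition state lie? The transition state comes at 23% of the stretch of the path in which the bonds change. How high does it stand? The climb comes out as a barrier of 12.8 kcal/mol in electronic energy above the complex of the two partners at B3LYP-D3(BJ)/def2-SVP in the gas phase. Beside it goes a barrier of 15.0 kcal/mol in electronic energy above the complex of the two partners at ωB97M-V/def2-TZVP//B3LYP-D3(BJ)/def2-SVP in the gas phase. How much of the change in bond order have the two forming bonds made at that place? The two forming bonds have made 23% of their change in bond order at the transition state, on average: by that measure (under 40% early, over 60% late) it is early; where it lies on the way, in per cent of the stretch, is another measure.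

Do C1-N4 and O8-C3 change together or one after the other? Along the path C1-N4 changes before O8-C3. At which place on the stretch is each of them half changed? C1-N4 is half changed at 33% of the stretch of the path in which the bonds change, and O8-C3 is half changed at 70% of that stretch. The path runs in two stages through a single transition state, with no minimum between them.

Back to the same two pairs of atoms, C1 with N4 and O8 with C3. Along the computed path, at 75% of the stretch of the path in which the bonds change the electronic energy at B3LYP-D3(BJ)/def2-SVP in the gas phase is 12.1 kcal/mol below the complex of the two partners, with C1-N4 at 1.45 Å (bond order 0.96), O8-C3 at 1.96 Å (0.52). The point at 75% of that stretch is not the path's end: its energy stands 17.8 kcal/mol above the minimum at the product end of the path. The calculation gives a reaction energy of -29.9 kcal/mol in electronic energy between the minima at the two ends of the path at B3LYP-D3(BJ)/def2-SVP in the gas phase. B3LYP-D3(BJ)/def2-SVP puts this step's reaction energy too high: on the same geometries ωB97M-V/def2-TZVP gives -38.4 kcal/mol.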